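Exam question: how high is the barrier of the step `Br[C:3]#[N+:9][O-:5].CS(=O)(=O)[C:7](C)=[CH2:6]>>CS(=O)(=O)[C@@:7]1(C)[C:3](Br)=[N:9][O:5][CH2:6]1` at each level of theory applied to its optimised structures, and how far do those levels lie apart?

The structures show the groups on the reacting atoms. On the left, C3 carries a bromine atom and a triple bond to N9; N9 has a formal positive charge and is bonded to O5, which has a formal negative charge. In the partner, C7 carries a methyl group and a methylsulfonyl group, and a double bond joins it to C6, a methylene end. Two bonds form: C3-C7 and O5-C6. C7-C6 drops to a single bond, and C3-N9 is drawn as a double bond on the right. The product holds a ring of five atoms, C7, C3, N9, O5 and C6, with the bromine atom still on C3 and both groups still on C7.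

The step drawn here, read from left to right, is a 1,3-dipolar cycloaddition of a nitrile oxide to an alkene.

At the saddle point, the reacting atoms form a ring of five atoms. This saddle point and the minima on both sides were optimised at B3LYP-D3(BJ)/def2-SVP, and every other level is a single point on those structures. What barrier does each level assign to this step, and how far does each lie from the level of the optimisation?

To fix the convention, the level is B3LYP-D3(BJ)/def2-SVP in the gas phase, the energies are given in electronic energy and a barrier is counted from the separated molecules, unless something else is named. The optimisation level itself yields a barrier of 3.6 kcal/mol at B3LYP-D3(BJ)/def2-SVP in the gas phase, in electronic energy, above the separated molecules. The first single point gives a barrier of 12.0 kcal/mol at B3LYP/6-31G(d)//B3LYP-D3(BJ)/def2-SVP in the gas phase, in electronic energy, above the separated molecules. With the basis set changed, the calculation arrives at a barrier of 13.0 kcal/mol at B3LYP/def2-SVP//B3LYP-D3(BJ)/def2-SVP in the gas phase, in electronic energy, above the separated molecules. A different functional with its own basis set then yields a barrier of 7.9 kcal/mol at PBE0-D3(BJ)/def2-TZVP//B3LYP-D3(BJ)/def2-SVP in the gas phase, in electronic energy, above the separated molecules. The last single point comes out at a barrier of 9.4 kcal/mol at ωB97X-D/def2-SVP//B3LYP-D3(BJ)/def2-SVP in the gas phase, in electronic energy, above the separated molecules.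

What separates the two sides of the step? The optimisation level assigns a -52.4 kcal/mol reaction energy at B3LYP-D3(BJ)/def2-SVP in the gas phase, in electronic energy, between the separate, relaxed molecules of the two sides. The single points, in the same order, give a -46.4 kcal/mol reaction energy at B3LYP/6-31G(d)//B3LYP-D3(BJ)/def2-SVP in the gas phase, in electronic energy, between the separate, relaxed molecules of the two sides, then a -42.6 kcal/mol reaction energy at B3LYP/def2-SVP//B3LYP-D3(BJ)/def2-SVP in the gas phase, in electronic energy, between the separate, relaxed molecules of the two sides. The next level returns a -53.7 kcal/mol reaction energy at PBE0-D3(BJ)/def2-TZVP//B3LYP-D3(BJ)/def2-SVP in the gas phase, in electronic energy, between the separate, relaxed molecules of the two sides. The last one returns a -56.2 kcal/mol reaction energy at ωB97X-D/def2-SVP//B3LYP-D3(BJ)/def2-SVP in the gas phase, in electronic energy, between the separate, relaxed molecules of the two sides.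

Now the barrier shifts against the optimisation level, in the order used above. For the first single point, from B3LYP-D3(BJ)/def2-SVP to B3LYP/6-31G(d)//B3LYP-D3(BJ)/def2-SVP the barrier, counted from the separated molecules, rises by 8.4 kcal/mol; both barriers are in electronic energy in the gas phase. For the dispersion term, at B3LYP-D3(BJ)/def2-SVP, in electronic energy, the D3(BJ) dispersion term lowers the barrier, counted from the separated molecules, by 9.4 kcal/mol. For the next level in the order, from B3LYP-D3(BJ)/def2-SVP to PBE0-D3(BJ)/def2-TZVP//B3LYP-D3(BJ)/def2-SVP the barrier, counted from the separated molecules, rises by 4.3 kcal/mol; both barriers are in electronic energy in the gas phase. For the last level, from B3LYP-D3(BJ)/def2-SVP to ωB97X-D/def2-SVP//B3LYP-D3(BJ)/def2-SVP the barrier, counted from the separated molecules, rises by 5.8 kcal/mol; both barriers are in electronic energy in the gas phase.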